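`CC[N-:8]/[N+:7](C)=[N:6]/C.FC(F)(F)[C:5]#[CH:2]>>CC[N:8]1[N:7](C)[N:6](C)[C:5](C(F)(F)F)=[CH:2]1`

`CC[N-:8]/[N+:7](C)=[N:6]/C.C[C:5]#[CH:2]>>CC[N:8]1[N:7](C)[N:6](C)[C:5](C)=[CH:2]1`

Read from left to right, both reactions drawn here are of one class: each is a 1,3-dipolar cycloaddition of an azimine to an alkyne.

What stays the same in the trifluoromethyl member and the methyl member is the azimine: a chain of three nitrogen atoms, N8, N7 and N6. N8 bears an ethyl group and a formal negative charge, N7 a methyl group and a formal positive charge, and N6 a methyl group; the N6-N7 bond is drawn double. The partner in each member is a terminal alkyne, with C2 carrying hydrogen and C5 carrying the substituent. Two bonds form in the same step, N6-C5 and N8-C2, joining the ends of the nitrogen chain to the two alkyne carbons. No bond breaks as drawn. N6-N7 drops to a single bond, and C5-C2, drawn triple in the alkyne, is drawn double in the product. The one group that is changed is the substituent on C5: trifluoromethyl in the trifluoromethyl member, methyl in the methyl member. It stands directly on a reacting atom, an atom that gains a bond. Each product is a neutral ring of five atoms, N8, N7, N6, C5 and C2, which keeps the ethyl group on N8 and the methyl groups on N7 and N6, and carries the changed group on C5, with C2 bearing hydrogen.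

Which barrier is the lower is said only for gaps over 1.0 kcal/mol; all barriers here are electronic energies from one level, B3LYP-D3(BJ)/def2-SVP; each structure is the one optimised in the gas phase, and the solvent model is laid on it by a single point; the zero of both barriers is the separated molecules. In the gas phase one finds a barrier of 14.0 kcal/mol for the trifluoromethyl member and of 23.5 kcal/mol for the methyl member; between the two lies a gap of 9.5 kcal/mol, the trifluoromethyl member being the lower. The trifluoromethyl member comes to a barrier of 13.4 kcal/mol in a conductor-like polarizable continuum model of toluene, the methyl member to one of 23.4 kcal/mol, a gap of 10.0 kcal/mol with the trifluoromethyl member as the lower. The trifluoromethyl member's barrier moves by -0.6 kcal/mol from the gas phase to the conductor-like model of toluene, the methyl member's by -0.1 kcal/mol; the gap between the two, counted as the methyl member's barrier less the trifluoromethyl member's, changes from +9.5 kcal/mol to +10.0 kcal/mol, by 0.5 kcal/mol. Over 532 counted pairs, made of 359 reactions of this class, barriers move by 2.0 kcal/mol in the median, gaps by 0.6 kcal/mol, each taken without its sign; in eight of ten pairs the gap moves by 1.2 kcal/mol at most; where the gap is called in the gas phase, in 355 pairs, the order holds in the conductor-like model of toluene in 325, turns in 2 and is too close to call in 28; this pair is one of those counted. Should a further pair of this class come up, the estimate of the gap in the conductor-like model of toluene is the gap in the gas phase, to within 1.2 kcal/mol in eight cases of ten; the barriers themselves move at least twice as far: 2.0 kcal/mol in the median against 0.6 kcal/mol; the 1.2 kcal/mol comes from the spread of the gaps' moves and holds nothing of the error of the continuum model. With 0.5 kcal/mol, the move of this pair's gap lies within the 1.2 kcal/mol that eight of ten keep; the trifluoromethyl member has the lower barrier in the gas phase and in the conductor-like model of toluene alike: the order holds.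

How often such an estimate holds was counted on some computed cases of the class; for further cases it may hold less often.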